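The forecaster could see the two structures, the bonds that change, the level and the medium; it could see no number of the calculation. What lay before it was this reaction: `Fc1c(F)c(F)c([N:3]=[N+:9]=[N-:5])c(F)c1F.CC(=O)O[CH:4]=[CH2:8]>>CC(=O)O[C@@H:4]1[N:5]=[N:9][N:3](c2c(F)c(F)c(F)c(F)c2F)[CH2:8]1`. The step drawn here, read from left to right, is a 1,3-dipolar cycloaddition of an azide to an alkene. Partner A is `[N-:5]=[N+:9]=[N:3]c1c(F)c(F)c(F)c(F)c1F`, which bears N3, N5 and N9, and partner B is `[CH2:8]=[CH:4]OC(C)=O`, which bears C4 and C8.

In the azide, N3 carries the ring with five fluorines, N9 is the central nitrogen and N5 is the terminal one. In the alkene, C4 carries the ester oxygen and C8 is the methylene end. The two bonds that form are N3-C8 and N5-C4. The drawn product holds a five-membered ring of three nitrogens and two carbons.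

The forecaster reasoned that the five fluorines would make the azide electron-poor and electrophilic. It reasoned that the ester oxygen would donate into the double bond and place extra electron density on C8. The forecaster judged that the natural match would join C8 to N5. It concluded that the drawn pairing of C8 with N3 and of C4 with N5 was electronically mismatched. That pairing should carry a barrier above that of the matched isomer. The forecaster inferred a figure for the barrier from this mismatch.

The forecaster expected an asynchronous transition state. It reasoned that the bond to C8 would form ahead of the bond to C4. It thought that C8 would be the more nucleophilic end, and that the acetoxy group on C4 would retard bonding there. The forecaster guessed a length for each of the two bonds on this footing. It judged that an exothermic ring closure would leave the transition state neither very early nor very late. The forecaster concluded that the transition state would be central.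

Now to the computed path. The path runs in one stage, and its saddle point has a single imaginary frequency of 416i cm-1. The optimised structure has N3-C8 measuring 2.11 Å at the transition state; the forecast of 2.10 Å for N3-C8 turned out 0.01 Å too short, which counts as a hit. The other forming bond appears as N5-C4 measuring 2.13 Å; the forecast of 2.35 Å for N5-C4 turned out 0.22 Å too long. The ring then closes, with N3-C8 measuring 1.46 Å at the product end of the path and N5-C4 measuring 1.48 Å.

For the question of how far the bonds have come, the bond orders are of Wiberg's kind, in the IAO basis and the charges are IAO charges, at B3LYP-D3(BJ)/def2-SVP. The saddle point carries an N3-C8 bond order of 0.34 at the transition state and an N5-C4 bond order of 0.36. Within the frameworks of the two partners the same structure shows an N3-N9 bond order of 1.36, an N5-N9 bond order of 2.11 and a C8-C4 bond order of 1.51. Along the path N5-C4 and N3-C8 change together. The two forming bonds have made 36% of their change in bond order on average at the transition state. The blind forecast that the transition state would be central does not hold: the transition state is early. Partner A has taken up 0.07 e of charge at the transition state, and partner B has given up 0.07 e of charge at the transition state.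

Energies come next, and here the level is ωB97M-V/def2-TZVP//B3LYP-D3(BJ)/def2-SVP in the gas phase, energies are told in enthalpy and a barrier is measured from the complex of the two partners, save where something else is named. The cost of bending each partner into its saddle-point shape is the natural place to begin. The electronic distortion energy of partner A at B3LYP-D3(BJ)/def2-SVP in the gas phase, 22.5 kcal/mol, is larger than that of partner B, 10.8 kcal/mol. Against this stands an electronic interaction energy of -20.6 kcal/mol between the two distorted partners at the transition state at B3LYP-D3(BJ)/def2-SVP in the gas phase. The 22.5 kcal/mol of electronic energy to distort partner A, the 10.8 kcal/mol of electronic energy to distort partner B and the electronic interaction energy of -20.6 kcal/mol between them add up to the barrier of 12.7 kcal/mol in electronic energy above the separated molecules at B3LYP-D3(BJ)/def2-SVP in the gas phase. The ring closure itself comes with a reaction energy of -24.8 kcal/mol at ωB97M-V/def2-TZVP//B3LYP-D3(BJ)/def2-SVP in the gas phase, in enthalpy, between the minima at the two ends of the path. Last stands a barrier of 21.7 kcal/mol at ωB97M-V/def2-TZVP//B3LYP-D3(BJ)/def2-SVP in the gas phase, in enthalpy, above the complex of the two partners; the blind forecast of 21.0 kcal/mol for the barrier in enthalpy above the complex of the two partners at ωB97M-V/def2-TZVP//B3LYP-D3(BJ)/def2-SVP in the gas phase turned out 0.7 kcal/mol too low, which counts as a hit.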